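Let us start with what you can read off the drawing of `C[CH:9]1[O:3]N[C:8](=O)[CH:2]1C`. It is a ring of five atoms. C9 carries a methyl group and is bonded to the ring oxygen O3. O3 is bonded to the ring nitrogen, and the nitrogen to the carbonyl carbon C8. C8 is joined to C2, which carries the other methyl group and is bonded to C9.

What has to happen? The whole change is `C[CH:9]1[O:3]N[C:8](=O)[CH:2]1C>>C/[CH:9]=[CH:2]/C.O=[C:8]1N[O:3]1`. C2-C8 breaks. C9-O3 breaks. C8-O3 forms, so O3, the nitrogen and C8 end up in a ring of three atoms, `O=[C:8]1N[O:3]1`. C9-C2 rises to a double bond in the alkene `C/[CH:9]=[CH:2]/C`. The four reacting atoms C9, O3, C8 and C2 form a ring of four atoms in the transition state.

What would you expect from the structures alone? A forecaster who saw no numbers reasoned that a small ring with a carbonyl group should be a costly product. It reasoned that the step should therefore run against the energy, and that the transition state should come late. On the sequence, the forecaster argued that stretching C2-C8 would be helped by the growing double bond and by the carbonyl group. The forecaster thought that O3 could reach C8 only once C2-C8 had stretched. It therefore expected C2-C8 to change before C8-O3. The forecaster pictured a path in two stages over one transition state, with the carbon-carbon cleavage expected to open it and the oxygen shift expected to close it. For the barrier, the forecaster reasoned that breaking two single bonds in a neutral molecule with no catalyst should be expensive.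

Now walk along the path with me. Two conventions are needed for that. On the energies, unless something else is named, an energy here is an electronic energy at B3LYP-D3(BJ)/def2-SVP in the gas phase, and a barrier is counted from the minimum at the reactant end of the path. On the electronic quantities, the charges are IAO charges and the bond orders are of Wiberg's kind, in the IAO basis.

Look at the three ring bonds near the reactant end of the stretch. The calculation gives the following: 3% into the stretch of the path in which the bonds change, the electronic energy at B3LYP-D3(BJ)/def2-SVP in the gas phase stands at 34.3 kcal/mol above the minimum at the reactant end of the path; C8-O3 is 1.97 Å long (bond order 0.11), C2-C8 is 1.54 Å long (0.92), C9-O3 is 1.65 Å long (0.83).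

Where does the top lie? According to the calculation, the transition state comes at 60% of the stretch of the path in which the bonds change. On that matter, the blind forecast that the transition state would be late holds: judged by how far the bond changes have come, the transition state is late.

How high is it? The calculation gives a barrier of 82.8 kcal/mol in electronic energy above the minimum at the reactant end of the path at B3LYP-D3(BJ)/def2-SVP in the gas phase. A single-point check on the same geometry gives a barrier of 84.1 kcal/mol in electronic energy above the minimum at the reactant end of the path at ωB97M-V/def2-TZVP//B3LYP-D3(BJ)/def2-SVP in the gas phase. On the height, the blind forecast of 58.0 kcal/mol for the barrier in electronic energy above the minimum at the reactant end of the path at B3LYP-D3(BJ)/def2-SVP in the gas phase came out 24.8 kcal/mol too low.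

Next, look beyond the top, and watch the oxygen and both of its carbon neighbours. In the calculation, 73% into the stretch of the path in which the bonds change, the electronic energy at B3LYP-D3(BJ)/def2-SVP in the gas phase stands at 78.8 kcal/mol above the minimum at the reactant end of the path; C8-O3 is 1.43 Å long (bond order 0.81), C2-C8 is 1.98 Å long (0.32), C9-O3 is 2.36 Å long (0.04).

Do the bonds change one after the other? For the two breaking bonds the calculation finds that along the path C9-O3 changes before C2-C8. On the pair that the forecaster had singled out, the blind forecast that C2-C8 would change before C8-O3 along the path has the numbers leaning against it: the bond orders put C8-O3 ahead, though not by enough on every measure for a firm call. And on the shape of the path, the forecast that the path would run in two stages does not hold: the path has a single stage.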